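At the saddle point of `[CH2:4]=[N+:3]=[N-:2].COC(=O)[C:9]1=[CH:7]C(=O)C=CC1=O>>COC(=O)[C@@:9]12C(=O)C=CC(=O)[C@@H:7]1[CH2:4][N:3]=[N:2]2`, the reacting atoms form a ring of five atoms: C4, N3, N2, C9 and C7. Three of them come from diazomethane and two from the substituted quinone. In `[CH2:4]=[N+:3]=[N-:2]`, the methylene carbon C4 is doubly bonded to the central nitrogen N3, which bears the formal positive charge, and the terminal nitrogen N2 bears the formal negative charge. In `COC(=O)[C:9]1=[CH:7]C(=O)C=CC1=O`, a six-membered ring carries two carbonyl groups opposite each other and two carbon-carbon double bonds. One of these double bonds is C7-C9. C9 bears the ester group and C7 bears a hydrogen, and each of the two stands next to a ring carbonyl carbon. The other double bond has a hydrogen on each of its carbons, and the product still shows it as drawn.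

Two bonds form in this step. C4-C7 joins the methylene carbon to the ring carbon that bears hydrogen, and N2-C9 joins the terminal nitrogen to the ring carbon that bears the ester group. In the same step, C4-N3 drops to a single bond and C7-C9 drops to a single bond. The link between the two nitrogens is drawn as a double bond on both sides of the arrow. In `COC(=O)[C@:9]12[N:2]=[N:3][CH2:4][C@H:7]1C(=O)C=CC2=O`, C9 carries the ester group, a ring carbonyl carbon, C7 and N2, so it has no hydrogen, while C7 keeps its hydrogen. A new ring holding both nitrogens is therefore fused to the old six-membered ring along C7-C9, and the drawn product bears no formal charges.

How high is the barrier to this ring closure?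

Energies are electronic, at B3LYP-D3(BJ)/def2-SVP; the barrier is counted from the complex of the two partners; each number in a solvent rests on single points at the gas-phase geometries and is set against the gas phase; 0.5 kcal/mol or less counts as about the same. The calculation gives a barrier of 7.5 kcal/mol in the gas phase. With the conductor-like model, acetonitrile lowers the barrier by 3.1 kcal/mol; toluene lowers it by 1.6 kcal/mol. With SMD, acetonitrile lowers the barrier by 2.6 kcal/mol; toluene lowers it by 0.9 kcal/mol. The two continuum models part most for toluene: SMD gives a barrier 0.7 kcal/mol higher than the conductor-like model. By charge is meant the IAO charge. The labelled atoms are the methylene carbon C4, the central nitrogen N3 and the terminal nitrogen N2 of `[CH2:4]=[N+:3]=[N-:2]`, with the ring carbons C7 and C9 of `COC(=O)[C:9]1=[CH:7]C(=O)C=CC1=O`; at them C4-C7 and N2-C9 form, and C4-N3 and C7-C9 drop to single bonds. The labelled atoms bear 0.23 e less charge, whatever its sign, at the transition state than at the reactant end of the path. Take 100 steps computed alike whose labelled atoms bear over 0.10 e less charge, signs aside, at the transition state: acetonitrile in the conductor-like model lowers the barrier in 31 of them, leaves it about the same in 35 and raises it in 34; this step is among the 31 with the lower barrier; in SMD acetonitrile lowers this step's barrier.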